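`[H]/N=[C:7](\C)[NH:5]N[CH:2]=[C:9](C)C`

A methyl group and an imine nitrogen sit on C7, two methyl groups sit on C9, and C2 and N5 each bear one hydrogen in `[H]/N=[C:7](\C)[NH:5]N[CH:2]=[C:9](C)C>>[H]/N=[C:7](\C)[C:9](C)(C)[CH:2]1N[NH:5]1`. What changes in this step is this: a carbon-carbon bond forms, a carbon-nitrogen bond forms, a carbon-nitrogen bond breaks and a carbon-carbon double bond becomes a single bond; the class of this step holds steps that start from one molecule, taken from two public data sets and computed anew, that share one pattern of such changes with it. In the steps of one class the same bonds change and the same ones share an atom; the members have at most 10 non-hydrogen atoms.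

What is the reactant? It is an open chain with a nitrogen-nitrogen single bond in its middle. N5 is the nitrogen of that pair joined to C7. The second nitrogen bears one hydrogen and is joined to C2. C7 is the carbon of the imine group, and C2 and C9 are the two ends of a carbon-carbon double bond.

Which bonds change? N5-C7 breaks. C7-C9 forms, joining the imine carbon to the dimethyl end of the double bond. N5-C2 forms, and C9-C2 drops to a single bond. At the saddle point the reacting atoms C7, N5, C2 and C9 form a ring of four atoms.

What is new in the product? `[H]/N=[C:7](\C)[C:9](C)(C)[CH:2]1N[NH:5]1` has a ring of three atoms, made of C2, N5 and the second nitrogen. C9 now bears four carbons: its two methyl groups, C2 and C7.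

Counted from the minimum at the reactant end of the path: electronic energies, gas phase, geometries from B3LYP-D3(BJ)/def2-SVP throughout.

Between B3LYP-D3(BJ)/def2-SVP and ωB97M-V/def2-TZVP this step's barrier moves by -2.4 kcal/mol: from 80.5 kcal/mol to 78.1 kcal/mol. That move has a median of -1.7 kcal/mol in its class (182 steps computed alike) and runs from -3.8 kcal/mol to +2.4 kcal/mol in eight of ten: this step lies inside that span. A median move of -1.7 kcal/mol is less than the scatter around it: the allowance counts for more than the median; take the barrier at B3LYP-D3(BJ)/def2-SVP of a next step computed alike and add the median of its class; the barrier at ωB97M-V/def2-TZVP should lie within 4.1 kcal/mol of that: in the class itself that held for eight of ten or more of the steps. 2.4 kcal/mol is this step's miss with nothing added, 0.7 kcal/mol its miss with the median added (80.5 kcal/mol gives 78.8 kcal/mol, against 78.1 kcal/mol at ωB97M-V/def2-TZVP); the second is within the allowance. The 182 steps counted include this step.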